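Cyclopropyl member: `[N-:6]=[N+:7]=[O:8].C1CC1[CH:9]=[CH2:1]>>C1CC1[C@@H:9]1[O:8][N:7]=[N:6][CH2:1]1`

Dimethylcarbamoyl member: `[N-:6]=[N+:7]=[O:8].CN(C)C(=O)[CH:9]=[CH2:1]>>CN(C)C(=O)[C@H:9]1[O:8][N:7]=[N:6][CH2:1]1`

As drawn, from left to right, either reaction is a 1,3-dipolar cycloaddition of nitrous oxide to an alkene.

One change between the two drawings: the group on C9. The cyclopropyl member has a three-membered carbon ring there, attached through one of its ring carbons. The dimethylcarbamoyl member has a carbonyl carbon there, bonded in turn to the carbonyl oxygen and to a nitrogen bearing two methyl groups. Either group sits directly on a reacting atom, and no bond within it changes in the drawing. The rest is shared. Nitrous oxide is the three-atom chain N6, N7 and O8, with a formal minus charge on N6 and a formal plus charge on N7. In each alkene, C1 is the unsubstituted methylene end of the double bond C9-C1, and C9 carries the group and one hydrogen. Two bonds form in both members: O8-C9 and N6-C1. No bond breaks outright: C9-C1 drops to a single bond, O8-N7 drops to a single bond, and N6-N7 is drawn double on both sides. Each product is a neutral five-membered ring of O8, N7, N6, C1 and C9, with the group on C9, the ring carbon bonded to O8.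

The barriers are given in electronic energy, all of them at B3LYP-D3(BJ)/def2-SVP; a gap is called only where it is larger than 1.0 kcal/mol; the energies in both media rest on the geometries optimised in the gas phase; for either member a barrier is the height above the separated molecules.

The cyclopropyl member comes to a barrier of 22.4 kcal/mol in the gas phase, the dimethylcarbamoyl member to one of 21.1 kcal/mol; between the two lies a gap of 1.3 kcal/mol, the dimethylcarbamoyl member being the lower.

For the cyclopropyl member the barrier in a conductor-like polarizable continuum model of acetonitrile is 22.1 kcal/mol, for the dimethylcarbamoyl member it is 22.3 kcal/mol: 0.2 kcal/mol apart, and so too close to call.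

The cyclopropyl member's barrier moves by -0.3 kcal/mol from the gas phase to the conductor-like model of acetonitrile, the dimethylcarbamoyl member's by +1.2 kcal/mol; with its sign, as the dimethylcarbamoyl member's barrier less the cyclopropyl member's, the gap reads -1.3 kcal/mol and then +0.2 kcal/mol: a move of 1.5 kcal/mol.

Among 214 counted pairs that 201 reactions of the class form, 0.4 kcal/mol is the median size of a barrier's move and 0.5 kcal/mol that of a gap's; eight of ten gaps move by 1.0 kcal/mol or less; of the 120 pairs whose gap is called in the gas phase, the order in the conductor-like model of acetonitrile is the same in 108, the reverse in none and too close to call in 12; the count takes in this pair too.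

Turning to a further pair of the class, the gap in the gas phase stands for the gap in the conductor-like model of acetonitrile, give or take 1.0 kcal/mol in eight cases of ten; a barrier by itself moves by 0.4 kcal/mol in the median, no further than a gap (0.5 kcal/mol); these numbers leave aside how near the continuum model comes to the truth.

For this pair the gap's move is 1.5 kcal/mol: beyond the 1.0 kcal/mol that covers eight cases of ten; the dimethylcarbamoyl member has the lower barrier in the gas phase; in the conductor-like model of acetonitrile the two are too close to call.

How often such an estimate holds was counted on some computed cases of the class; for further cases it may hold less often.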